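`[Pd+:5]<-1(<-[n:3]2ccccc2C2OCC(C)([N:6]1=2)C)[CH2:4][CH2:1]c1sc(Cl)c(c1)-c1nc(-c2ccccc2OC)sc1`

The organic partner is an alkyl chain on the metal: its end methylene, C4, is bonded to palladium, Pd5, and the neighbouring carbon, C1, carries H1 and a thiophene ring. That ring bears a chlorine beside its sulfur and, further round, a thiazole, whose carbon between nitrogen and sulfur holds a phenyl ring with a methoxy group beside the link. The step is this: `[Pd+:5]<-1(<-[n:3]2ccccc2C2OCC(C)([N:6]1=2)C)[CH2:4][CH2:1]c1sc(Cl)c(c1)-c1nc(-c2ccccc2OC)sc1>>[PdH+:5]<-1<-2(<-[CH2:4]=[CH:1]1c1cc(c(s1)Cl)-c1csc(-c3ccccc3OC)n1)<-[N:6]1C(COC=1c1[n:3]2cccc1)(C)C`. The drawing shows a beta-hydride elimination at cationic palladium. As drawn, Pd5-H1 forms, and C1-H1 breaks; C1 joins Pd5 as part of the bound alkene. The thiophene stays on C1 throughout, and C4 ends as the terminal methylene of the alkene. Both geometries and energies come from a neural network potential named OrbMol v2. The ligands on Pd5 at the start include a pyridine-oxazoline. Its pyridine nitrogen is N3 and its oxazoline nitrogen N6, and the carbons linking the rings complete a chelate with Pd5; the oxazoline ring carries twin methyl groups on the carbon beside N6.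

The drawing leaves several questions open. Is H1 already in contact with the metal at the start? The drawing omits it, but at the start H1 and C1 are already held by Pd5, an agostic contact. Where do the ligand atoms stand around Pd5? At the start C4 stands across Pd5 from N3, at the end the former H1 from N6; rearranged forms were not computed. How far has H1 travelled at the transition state? C1-H1 is 1.25 Å before the step and 1.67 Å at the transition state, and at the saddle point Pd5-H1 is 1.54 Å, after the step 1.51 Å. Does C1 stay on the metal meanwhile? Pd5-C1 is 2.25 Å before the step and 2.22 Å in the transition state. What becomes of the chain as it turns into an alkene? At the saddle point C4-C1 measures 1.41 Å; it is 1.47 Å before the step and 1.38 Å after the step, and Pd5-C4 stands at 2.07 Å in the transition state, against 2.00 Å before the step and 2.17 Å after the step. Does the chelate stay on Pd5 through the step? Pd5-N6 is 2.08 Å before the step, 2.16 Å at the saddle and 2.22 Å after the step, and at the transition state Pd5-N3 stands at 2.15 Å; it is 2.18 Å before the step and 2.10 Å after the step. How does the angle between the chain and the oxazoline nitrogen move? The angle C4-Pd5-N6 is 107° before the step, 104° at the transition state and 97° after the step.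

What does the crossing cost, and on what footing? OrbMol v2 approximates ωB97M-V/def2-TZVPD, and a small network taught at that level on similar steps corrected the electronic energies. The complex holds one positive charge overall, and the counterion was left out. Barriers start from the first minimum, as gas-phase electronic energy. The step crosses a 1.7 kcal/mol barrier. The barrier comes from a single initial conformer. The second minimum sits 1.8 kcal/mol below the first. One barrier of the step, forward or back, is near the error of the method. Zero-point energy is not part of the electronic energies, while a hydrogen moves in this step. The remaining steps of the cycle were not computed.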